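`NC[C:6](=[O:8])[CH:5](N)[OH:7]`

On seeing the structures, the forecaster thought of a hydride moving from C5 to the neighbouring carbonyl carbon C6. It reasoned that the hydroxyl proton H7 would cross from O7 to O8 in the same cyclic transition state. The forecaster argued that C5 would need O7 to shed its proton as the new carbonyl group grows, and that O8 would need that proton as C6 takes up H5.

What can be read off the drawing before any number is asked for? The reactant is `NC[C:6](=[O:8])[CH:5](N)[OH:7]` and the product is `NC[CH:6]([OH:8])[C:5](N)=[O:7]`. In the same step C6-H5 forms and O8-H7 forms, while C5-H5 breaks and O7-H7 breaks. C5-O7 rises to a double bond and C6-O8 drops to a single bond. The reacting atoms make up a ring of six. C5 carries an amino group, and C6 carries an aminomethyl group.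

From the amino group on C5 the forecaster reasoned that the product, an amide beside an alcohol, should lie below the reactant. It reasoned that this would push the transition state toward the reactant side, so an early saddle point was expected. The forecaster pictured a new bond from H5 to C6 that would still be stretched, and it expected the bond from H7 to O8 to be partly made as well. On the height, the forecaster judged that bridging two carbons at a sharp angle should be costly, and it thought that the amino group and the proton relay would reduce that cost.

What has to be known to test the picture of the geometry? The four distances at the saddle point. The calculation gives C6-H5 at 1.45 Å and O8-H7 at 1.75 Å and C5-H5 at 1.57 Å and O7-H7 at 1.01 Å at the transition state. For a measure of the two oxygen-hydrogen bonds one needs their end values: the calculation gives an O7-H7 distance of 0.98 Å at the reactant end of the path, and an O8-H7 distance of 0.98 Å at the product end of the path.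

How far has each bond changed? A definition is needed here: the bond orders are of Wiberg's kind, in the IAO basis and the charges are IAO charges, at B3LYP-D3(BJ)/def2-SVP. By that measure C5-H5 has made 63% of its change in bond order at the transition state, and C6-H5 has made 45% of its change in bond order. For the proton, O7-H7 has made 14% of its change in bond order, and O8-H7 has made 11% of its change in bond order. As for the sequence, along the path C6-H5 changes before O8-H7, and along the path O7-H7 and O8-H7 change together. Does the path break into parts? In the calculation the path has a single stage. Which motion carries the system over the top? The calculation finds a single imaginary frequency of 928i cm-1; of the stretching of the four forming and breaking bonds in the imaginary mode, C6-H5 makes up 55%, and of the stretching of the four forming and breaking bonds in the imaginary mode, O7-H7 makes up 1%.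

What does H5 carry as it crosses? The calculation puts 0.13 e on H5 at the reactant end of the path and 0.00 e on H5 at the transition state.

Now the energies, and their convention comes with them: what follows is electronic energy at ωB97M-V/def2-TZVP on geometries from B3LYP-D3(BJ)/def2-SVP in the gas phase wherever nothing else is named, with each barrier counted from the minimum at the reactant end of the path. How high is the saddle point, and how much hangs on the functional? The calculation says that on this one geometry the barrier in electronic energy above the minimum at the reactant end of the path in the gas phase comes to 37.1 kcal/mol at B3LYP-D3(BJ)/def2-SVP, 40.8 kcal/mol at M06-2X/def2-TZVP and 40.1 kcal/mol at ωB97M-V/def2-TZVP. Where does the product lie? The calculation gives a reaction energy of -14.3 kcal/mol in electronic energy between the minima at the two ends of the path at ωB97M-V/def2-TZVP//B3LYP-D3(BJ)/def2-SVP in the gas phase.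

The verdicts come item by item. On the carbon-hydrogen distance: the blind forecast of 1.40 Å for C6-H5 at the transition state came out 0.05 Å too short, which counts as a hit. On the oxygen-hydrogen distance: the forecast of 1.25 Å for O8-H7 came out 0.50 Å too short. On the place of the saddle point: the blind forecast that the transition state would be early holds: the saddle point is early. On the barrier: the blind forecast of 32.0 kcal/mol for the barrier in electronic energy above the minimum at the reactant end of the path at ωB97M-V/def2-TZVP//B3LYP-D3(BJ)/def2-SVP in the gas phase came out 8.1 kcal/mol too low.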